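Two bonds have to be made in `C[N+:1](=[CH2:2])[N-:5]C(=O)C(F)(F)F.Clc1cccc([C:3]#[CH:7])c1>>C[N:1]1[CH2:2][CH:7]=[C:3](c2cccc(Cl)c2)[N:5]1C(=O)C(F)(F)F`: C2-C7 and N5-C3. In the drawing, C2-N1 drops to a single bond, and C7-C3 goes from a triple bond on the left to a double bond on the right.

One partner, `C[N+:1](=[CH2:2])[N-:5]C(=O)C(F)(F)F`, carries a formal positive charge on N1 and a formal negative charge on N5. N1 bears a methyl group and is doubly bonded to the methylene carbon C2, while N5 bears the trifluoroacetyl group. The three atoms C2, N1 and N5 form a chain, and its two ends, C2 and N5, are the atoms that take up the new bonds. The other partner, `Clc1cccc([C:3]#[CH:7])c1`, is a terminal alkyne: C7 carries the hydrogen, and C3 carries a phenyl ring with chlorine in the meta position. C2 is joined to C7 and N5 to C3, and N1 stays bonded to N5, so a ring closes. The drawn product, `C[N:1]1[CH2:2][CH:7]=[C:3](c2cccc(Cl)c2)[N:5]1C(=O)C(F)(F)F`, has a five-membered ring. On the right, N1 keeps its methyl group, N5 keeps the trifluoroacetyl group, C7 keeps its hydrogen, C3 keeps the aryl ring, and both formal charges are gone.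

The step drawn here, read from left to right, is a 1,3-dipolar cycloaddition of an azomethine imine to an alkyne.

Two conventions apply to all that comes next. The level is B3LYP-D3(BJ)/def2-SVP in the gas phase, the energies are given in electronic energy and a barrier is counted from the complex of the two partners, unless something else is named. By bond order is meant the Wiberg bond order in the IAO basis, by charge the IAO charge. The path runs in one stage.

Where on this path does the transition state lie? The transition state lies at 24% of the stretch of the path in which the bonds change. How far have the two forming bonds come there, judged by their bond orders? The two forming bonds have made 25% of their change in bond order at the transition state, on average: by that measure (under 40% early, over 60% late) it is early; where it lies on the way, in per cent of the stretch, is another measure.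

The atoms to look at there are C2 and C7 on one side of the ring, N5 and C3 on the other. 24% into the stretch of the path in which the bonds change, the electronic energy at B3LYP-D3(BJ)/def2-SVP in the gas phase stands at 12.7 kcal/mol above the complex of the two partners; C2-C7 is 2.08 Å long (bond order 0.38), N5-C3 is 2.68 Å long (0.12). The transition state carries a barrier that comes to 12.7 kcal/mol in electronic energy above the complex of the two partners at B3LYP-D3(BJ)/def2-SVP in the gas phase. Beside it stands a barrier that comes to 16.7 kcal/mol in electronic energy above the complex of the two partners at ωB97M-V/def2-TZVP//B3LYP-D3(BJ)/def2-SVP in the gas phase.

Which of the two new bonds has come further at the transition state? C2-C7 is further along than N5-C3 at the transition state. And do C2-C7 and N5-C3 change together or one after the other? Along the path C2-C7 changes before N5-C3. C2-C7 is half changed at 29% of the stretch of the path in which the bonds change, and N5-C3 is half changed at 71% of that stretch.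

The atoms to look at next are N5 and C3, where the ring closes. 74% into the stretch of the path in which the bonds change, the electronic energy at B3LYP-D3(BJ)/def2-SVP in the gas phase stands at 9.2 kcal/mol below the complex of the two partners; C2-C7 is 1.54 Å long (bond order 0.95), N5-C3 is 2.03 Å long (0.56). The path goes on beyond the point at 74% of that stretch: the energy there is still 38.0 kcal/mol above the minimum at the product end of the path. The calculation gives a -47.2 kcal/mol reaction energy in electronic energy between the minima at the two ends of the path at B3LYP-D3(BJ)/def2-SVP in the gas phase.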